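`C[Si](C)(C)O[C:9]1=[CH:3][CH2:7]C[CH2:1]1`

The bonds to be made and broken are H7-H1, which forms, and H7-C7 and C1-H1, which break, in `C[Si](C)(C)O[C:9]1=[CH:3][CH2:7]C[CH2:1]1>>C[Si](C)(C)O[C:9]1=[CH:1]C[CH:7]=[CH:3]1.[H][H]`. As drawn, from left to right, this step is a loss of dihydrogen from a five-membered ring (a 1,4-elimination across the ring). The reactant is a cyclopentene ring with a trimethylsilyloxy group on C9, the carbon that carries the ring's one double bond, drawn to C3. C3 bears one hydrogen. C7, bonded to C3, and C1, bonded to C9, are both methylene carbons: H7 is one of the two hydrogens on C7, and H1 is one of the two on C1. An unlabelled methylene carbon joins C7 to C1, and the two carbons that give up hydrogen stand on either side of it. C7-C3 rises to a double bond, C9-C1 rises to a double bond, and C3-C9 drops to a single bond. The products are dihydrogen, made of H7 and H1, and a cyclopentadiene ring in which C7 and C1 each bear one hydrogen. Gas phase, electronic energies, barriers from the reactant at its lowest located minimum; the geometries come from B3LYP-D3(BJ)/def2-SVP. This step's barrier is 67.1 kcal/mol at M06-2X/def2-TZVP and 66.0 kcal/mol at ωB97M-V/def2-TZVP: it moves by -1.1 kcal/mol. The median move among 266 steps of its class computed alike is -1.1 kcal/mol; between -1.7 kcal/mol and -0.9 kcal/mol fall eight of ten moves: this step lies inside that span. The class's median added to the barrier at M06-2X/def2-TZVP estimates the barrier at ωB97M-V/def2-TZVP for a next step computed alike, 0.6 kcal/mol being the allowance: eight of ten or more of the steps counted came within the allowance. By themselves this step's two barriers differ by 1.1 kcal/mol; the sum with the median is 66.0 kcal/mol, 0.0 kcal/mol the distance left: within the allowance. This step is one of the 266 steps counted.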